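The forecaster thought at once of a ring closing in a single act. What do the drawings themselves allow one to say? Partner A is `[CH2-:9]/[N+:5](C)=[CH:2]/C#N`, which bears C2, N5 and C9, and partner B is `C[C:4]#[C:1]SC`, which bears C1 and C4. The product `CS[C:1]1=[C:4](C)[CH2:9][N:5](C)[C@@H:2]1C#N` holds a five-membered ring. C2-C1 forms and C9-C4 forms, and the list of bonds that break is empty.

How high did the forecaster set the climb? The forecaster reasoned that the cost should lie in bending both molecules out of their resting shapes, and that the onset of the new bonds would pay part of it back. It reasoned that the cyano group would make the ylide somewhat slower to react, and that the methylthio group would do only a weak service to the triple bond. A middling barrier was what it expected.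

Where on the path did it look for the saddle point? The forecaster argued that closing a ring out of two pi systems should release much energy, and that the transition state should therefore come early, with both new contacts still long.

Which contact did it picture as the tighter one? The forecaster thought that C9 would be the keenest attacking atom of the ylide and that the cyano group would make C2 sluggish. It mistook C4 for the receptive end of the triple bond, though pi donation from the methylthio group makes C4 the nucleophilic end, and it reasoned that C1 would be screened by sulfur. The C9-C4 contact was expected to be the closer of the two.

What has to be known to begin with is the geometry. For the bond next to the cyano group, the optimised saddle point has a C2-C1 distance of 2.56 Å at the transition state. The forecast of 2.50 Å for C2-C1 came out 0.06 Å too short, which counts as a hit. And the methylene end? There the same structure shows a C9-C4 distance of 2.33 Å. On that second distance, the forecast of 2.25 Å for C9-C4 came out 0.08 Å too short, which counts as a hit.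

A length alone does not tell how much bond exists, and a measure has to be agreed: bond orders are Wiberg bond orders in the IAO basis and charges are IAO charges, at B3LYP-D3(BJ)/def2-SVP. By that measure C2-C1 stands at 18% of its change in bond order at the transition state, and C9-C4 stands at 24% of its change in bond order. On average the two forming bonds stand at 21% of their change in bond order. Regarding the place of the saddle point on the path, the blind forecast that the transition state would be early holds: the saddle point is early.

What remains is the height, and a height needs a convention: unless something else is named, an energy here is an electronic energy with zero-point energy at PBE0-D3(BJ)/def2-TZVP on geometries from B3LYP-D3(BJ)/def2-SVP in the gas phase, and a barrier is counted from the complex of the two partners. How much does the bending cost, and how much comes back? In the calculation, the 6.1 kcal/mol of electronic energy to distort partner A, the 8.3 kcal/mol of electronic energy to distort partner B and the electronic interaction energy of -14.6 kcal/mol between them add up to the barrier of -0.2 kcal/mol in electronic energy above the separated molecules at B3LYP-D3(BJ)/def2-SVP in the gas phase. From the other starting point the calculation finds a barrier in electronic energy with zero-point energy above the complex of the two partners at PBE0-D3(BJ)/def2-TZVP//B3LYP-D3(BJ)/def2-SVP in the gas phase that comes to 6.1 kcal/mol. As to this height, the blind forecast of 14.0 kcal/mol for the barrier in electronic energy with zero-point energy above the complex of the two partners at PBE0-D3(BJ)/def2-TZVP//B3LYP-D3(BJ)/def2-SVP in the gas phase came out 7.9 kcal/mol too high.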